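Start with the groups on the reacting atoms in `C=CC[N+:7](=[CH2:6])[O-:5].CCO[C:4](C)=[CH2:3]>>C=CC[N:7]1[CH2:6][CH2:3][C@@:4](C)(OCC)[O:5]1`. On the left, N7 bears an allyl group and the formal positive charge, O5 bears the negative charge, and C6 is a plain methylene end. On the right, C4 bears an ethoxy group and a methyl group, and C3 is a bare methylene end. The step drawn here, read from left to right, is a 1,3-dipolar cycloaddition of a nitrone to an alkene. Two bonds must form, C6-C3 and O5-C4, and the ring that closes has five atoms: N7, C6, C3, C4 and O5. C3-C4 drops to a single bond, and C6-N7 drops to a single bond as well. The methyl and the ethoxy group both end up on the ring carbon C4, next to O5.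

The forecaster reasoned that the barrier should sit near the usual one for simple nitrones and enol ethers of this substitution. The forecaster reasoned that the two groups on C4 should add a little to that climb. It reasoned that turning two pi bonds into two sigma bonds and closing a five-membered ring should release a lot of energy, and that the quaternary C4 should take a little of it back.

Putting a figure on the climb needs a stated footing. From here on, unless the sentence names something else, read every energy as electronic energy at ωB97M-V/def2-TZVP on geometries from B3LYP-D3(BJ)/def2-SVP in the gas phase and every barrier as measured from the separated molecules. The calculation puts the climb at a barrier of 13.3 kcal/mol in electronic energy above the separated molecules at ωB97M-V/def2-TZVP//B3LYP-D3(BJ)/def2-SVP in the gas phase. As to the height of the barrier, the blind forecast of 15.0 kcal/mol for the barrier in electronic energy above the separated molecules at ωB97M-V/def2-TZVP//B3LYP-D3(BJ)/def2-SVP in the gas phase turned out 1.7 kcal/mol too high, which counts as a hit.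

Swapping the method is the next thing to try. One set of structures, the saddle point and the minima on both sides as optimised at B3LYP-D3(BJ)/def2-SVP, gives a barrier in electronic energy above the separated molecules in the gas phase of 7.6 kcal/mol at B3LYP-D3(BJ)/def2-SVP, 7.2 kcal/mol at B3LYP-D3(BJ)/6-31G(d), 12.7 kcal/mol at B3LYP-D3(BJ)/def2-TZVP, 9.7 kcal/mol at M06-2X/6-31G(d) and 13.3 kcal/mol at ωB97M-V/def2-TZVP. Now take the other methods one at a time. With the functional kept, set against B3LYP-D3(BJ)/def2-SVP, B3LYP-D3(BJ)/6-31G(d)//B3LYP-D3(BJ)/def2-SVP moves the barrier, counted from the separated molecules, by 0.4 kcal/mol: the two values count as about the same; both barriers are in electronic energy in the gas phase. Again with the functional kept, set against B3LYP-D3(BJ)/def2-SVP, B3LYP-D3(BJ)/def2-TZVP//B3LYP-D3(BJ)/def2-SVP raises the barrier, counted from the separated molecules, by 5.1 kcal/mol; both barriers are in electronic energy in the gas phase. Turning to another functional, set against B3LYP-D3(BJ)/def2-SVP, M06-2X/6-31G(d)//B3LYP-D3(BJ)/def2-SVP raises the barrier, counted from the separated molecules, by 2.1 kcal/mol; both barriers are in electronic energy in the gas phase.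

Last comes the solvent, treated as a continuum in two ways for each of two solvents. At B3LYP-D3(BJ)/def2-SVP, in electronic energy, a conductor-like polarizable continuum model of acetonitrile in place of the gas phase raises the barrier, counted from the separated molecules, by 3.2 kcal/mol. Swapping the model for the same solvent, at B3LYP-D3(BJ)/def2-SVP, in electronic energy, the SMD (solvation model based on density) continuum model of acetonitrile in place of the gas phase raises the barrier, counted from the separated molecules, by 2.9 kcal/mol. The other solvent comes next. At B3LYP-D3(BJ)/def2-SVP, in electronic energy, a conductor-like polarizable continuum model of toluene in place of the gas phase raises the barrier, counted from the separated molecules, by 1.7 kcal/mol. Again with a swap of model, at B3LYP-D3(BJ)/def2-SVP, in electronic energy, the SMD (solvation model based on density) continuum model of toluene in place of the gas phase raises the barrier, counted from the separated molecules, by 1.7 kcal/mol.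

What remains is where the step leads. The geometry's own method yields a reaction energy that comes to -27.9 kcal/mol in electronic energy between the minima at the two ends of the path at B3LYP-D3(BJ)/def2-SVP in the gas phase. The calculation also finds a reaction energy that comes to -35.0 kcal/mol in electronic energy between the minima at the two ends of the path at ωB97M-V/def2-TZVP//B3LYP-D3(BJ)/def2-SVP in the gas phase. Next comes a reaction energy that comes to -38.9 kcal/mol in electronic energy between the separate, relaxed molecules of the two sides at ωB97M-V/def2-TZVP//B3LYP-D3(BJ)/def2-SVP in the gas phase. The blind forecast of -24.0 kcal/mol for the reaction energy in electronic energy between the separate, relaxed molecules of the two sides at ωB97M-V/def2-TZVP//B3LYP-D3(BJ)/def2-SVP in the gas phase turned out 14.9 kcal/mol too high.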